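What could anyone know before a single energy existed? The forecaster could see the structures and which bonds change, but it could see no distance, no energy and no charge from the calculation. The step as drawn is `CO[C:4]([C:2](C)=[CH2:8])=[CH2:9].FC(F)C[CH:3]=[O:6]>>CO[C:4]1=[C:2](C)[CH2:8][O:6][C@H:3](CC(F)F)[CH2:9]1`. As drawn, from left to right, this step is a hetero-Diels-Alder reaction of a diene with a heterodienophile. Partner A is `[CH2:8]=[C:2](C)[C:4](=[CH2:9])OC`, which bears C2, C4, C8 and C9, and partner B is `[O:6]=[CH:3]CC(F)F`, which bears C3 and O6.

The drawing settles a few things. The methoxy group stands on C4 and the methyl group on C2, while C3 carries the chain that ends in two fluorines. Two bonds form, C9-C3 and C8-O6, and they close a ring of six atoms that contains O6. C4-C2 rises to a double bond, C9-C4 and C2-C8 drop to single bonds, and C3-O6 drops to a single bond.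

The drawing does not say how far these changes have gone at the top of the path, or what the top costs. The forecaster reasoned that the methoxy group pushes electron density onto C9 and makes it the nucleophilic end. It reasoned that the difluoromethyl group sharpens the electrophilic carbon C3 through the methylene. The forecaster expected C9-C3 to lead and C8-O6 to stay long. The forecaster thought that the methoxy group and the fluorinated chain would ease the climb; it also thought that an aliphatic aldehyde would remain a sluggish partner. The forecaster judged the transition state central overall, with the ring still open at the oxygen end.

Now the tests, one at a time. The structure in question is the endo transition state, in which the reacting atoms form a ring of six atoms. Is it a genuine saddle point at all? The optimised structure has a single imaginary frequency of 481i cm-1.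

What distance separates the two carbons that must join? The saddle point shows a C9-C3 distance of 1.90 Å at the transition state. The forecast of 2.05 Å for C9-C3 proved 0.15 Å too long, which counts as a hit. A yardstick comes from the closed ring, which has a C9-C3 distance of 1.53 Å at the product end of the path.

The oxygen end needs the same check. There the saddle point shows a C8-O6 distance of 2.23 Å at the transition state. The forecast of 2.55 Å for C8-O6 proved 0.32 Å too long. Its yardstick is a C8-O6 distance of 1.41 Å at the product end of the path.

Next comes the cost, and that requires a convention: energies are given in electronic energy with zero-point energy at ωB97M-V/def2-TZVP//B3LYP-D3(BJ)/def2-SVP in the gas phase and a barrier is counted from the separated molecules, unless something else is named. How high is the climb, then? The calculation gives a 22.4 kcal/mol barrier in electronic energy with zero-point energy above the separated molecules at ωB97M-V/def2-TZVP//B3LYP-D3(BJ)/def2-SVP in the gas phase. The blind forecast of 22.0 kcal/mol for the barrier in electronic energy with zero-point energy above the separated molecules at ωB97M-V/def2-TZVP//B3LYP-D3(BJ)/def2-SVP in the gas phase proved 0.4 kcal/mol too low, which counts as a hit. The two ends of the step are separated by a reaction energy that comes to -22.8 kcal/mol in electronic energy with zero-point energy between the separate, relaxed molecules of the two sides at ωB97M-V/def2-TZVP//B3LYP-D3(BJ)/def2-SVP in the gas phase.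

Distances alone leave one question open: how far has each bond actually come? Answering it requires another definition: by bond order is meant the Wiberg bond order in the IAO basis, by charge the IAO charge, at B3LYP-D3(BJ)/def2-SVP. The forming bonds stand at C9-C3 with a bond order of 0.55 at the transition state and C8-O6 with a bond order of 0.25. The bonds of the old skeleton show C4-C2 with a bond order of 1.26, C9-C4 with a bond order of 1.30 and C2-C8 with a bond order of 1.58, and the carbonyl shows C3-O6 with a bond order of 1.42. Expressed as progress, C9-C3 stands at 56% of its change in bond order, and C8-O6 stands at 25% of its change in bond order.

Does the motion across the top tell the same story? Of the stretching of the two forming bonds in the imaginary mode, C9-C3 makes up 76%. What has passed between the partners by this point? Partner A has given up 0.30 e of charge at the transition state, and partner B has taken up 0.30 e of charge at the transition state.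

One last measure remains for the whole structure. On average the two forming bonds stand at 41% of their change in bond order at the transition state, with a synchronicity of 0.63 at the transition state. The blind forecast that the transition state would be central holds: this is a central transition state.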